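`CO[C@@:8]1(c2ccncc2)[CH:5]=[CH:7][C:6]1=O`

Keep your eye on four bonds, C6-C8, C6-C7, C5-C8 and C7-C5, as you read this reaction: `CO[C@@:8]1(c2ccncc2)[CH:5]=[CH:7][C:6]1=O>>CO/[C:8](c1ccncc1)=[CH:5]/[CH:7]=[C:6]=O`. As drawn, from left to right, this step is an electrocyclic ring opening of a cyclobutenone to a vinylketene.

What do you have on the left? A four-membered ring of C8, C5, C7 and C6. C6 is the ring's carbonyl carbon, with its oxygen held by a double bond outside the ring. C5 and C7 each carry one hydrogen and share the double bond of the ring. C8 carries no hydrogen: it bears a methoxy group and a pyridine ring, joined through the carbon across from the pyridine nitrogen. With those two groups and its ring bonds to C5 and C6, C8 is a stereocentre.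

Which bond breaks? C6-C8, the single bond that joins the carbonyl carbon to the carbon with the two substituents. It is the one bond that goes, and the methoxy group and the pyridine ring stay on C8 throughout. What about the other three? C7-C5 drops to a single bond. C5-C8 rises to a double bond. C6-C7 rises to a double bond.

Where does that leave you on the right? An open chain: C6 now bears its oxygen and C7 through two double bonds, the ketene unit, and C8 has lost its stereocentre. As drawn, the methoxy group and C7 stand on opposite sides of the new C5-C8 double bond.

The geometries come from B3LYP-D3(BJ)/def2-SVP; the barriers, electronic energies in the gas phase, count from the minimum at the reactant end of the path. This step's barrier is 23.8 kcal/mol at M06-2X/def2-TZVP and 25.0 kcal/mol at ωB97M-V/def2-TZVP: it moves by +1.2 kcal/mol. In its class, 91 steps computed alike, the same change comes to +0.9 kcal/mol in the median and to between +0.6 kcal/mol and +1.5 kcal/mol in eight of ten: this step lies inside that span. Add the class's median to a barrier at M06-2X/def2-TZVP: in eight of ten or more of these steps the sum lay within 0.6 kcal/mol of the barrier at ωB97M-V/def2-TZVP; on a next step of the class allow for as much. This step's own sum, 24.7 kcal/mol, misses its barrier at ωB97M-V/def2-TZVP by 0.3 kcal/mol: within the allowance.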